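I start from the drawing: `[Pd+:3]<-1<-2(<-[CH:5](=[CH2:6]1)C#N)(<-[P:2](C(C)C)(C(C)C)CC[P:1]2(C(C)C)C(C)C)[c:4]1cc2c(cc1)NC(=S)N([C@]2(c1ccccc1)OCC)C>>[Pd+:3]<-1<-2([C@H:5](C#N)[CH2:6][c:4]23cc2c(cc3)NC(N([C@]2(c2ccccc2)OCC)C)=S)<-[P:2](C(C)C)(CC[P:1]1(C(C)C)C(C)C)C(C)C`. At one end sits an ethoxy group. It shares a ring carbon with a phenyl group, and that carbon also holds a nitrogen bearing a methyl group. Next come a thiocarbonyl carbon, another nitrogen and a benzene ring fused to this ring. One benzene carbon, C4, holds Pd3. On the metal I also find an alkene, C5 and C6, with a cyano group on C5. At the start Pd3 holds bis(diisopropylphosphino)ethane. The system is a singly charged cation, treated without a counterion. The energies and coordinates were produced by a neural network potential named OrbMol v2. What can this arrangement do? What happens here is the shift of an aryl carbon from cationic palladium to a bound alkene. In the drawing C4-C6 forms while Pd3-C6 breaks and Pd3-C4 loosens. At the start C4 stands across Pd3 from P2, at the end C5 from P1, and no rearranged form was examined. At the start the alkene already lies in the plane of the other ligands, and the cost of turning it from an upright form is not counted.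

The forecaster had the structures, the type of step, the method and a remark on the start, and no number. The forecaster read a square planar metal held by the chelate and judged the alkene well placed for migration. It reasoned that the aryl carbon went to C6, the electrophilic end, and that the metal slid to C5, where the nitrile stabilised the carbon. It counted the cationic centre and the accepting alkene in favour of the shift, with the aryl ring leaning toward C6 through its pi system. The donating chelate tempered the metal, and its isopropyl groups crowded the site, yet they also pressed the aryl and the alkene together; with the cost of a firmly held alkene added, it settled on a moderate barrier. It judged the step clearly exothermic, trading a carbon-carbon pi bond and a metal-aryl bond for a sigma bond and a metal-alkyl bond, with the loss of full alkene coordination limiting the gain. At the transition state it pictured the new bond well advanced and Pd3-C4 only a little stretched.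

Now the forecast meets the structures. I follow the new bond first. C4-C6 passes from 2.62 Å through 2.07 Å at the saddle point to 1.52 Å. For C4-C6 at the saddle point the guess was 2.05 Å, 0.02 Å too short. I turn to the aryl carbon on the metal. Pd3-C4 is 2.07 Å at the start and 2.14 Å at the saddle point. The guess of 2.13 Å for Pd3-C4 at the transition state turned out 0.01 Å too short. C4 stays on Pd3 at the end in a looser hold, drawn as an arrow. What happens to the alkene hold? Pd3-C6 goes from 2.35 Å through 2.32 Å at the saddle to 2.69 Å. What becomes of the alkene itself? C5-C6 passes from 1.36 Å through 1.42 Å in the transition state to 1.54 Å. What does Pd3 gain on C5? At the saddle point Pd3-C5 is 2.15 Å, at the end 2.09 Å. How far does the angle at the metal move? At the start the angle C4-Pd3-C5 is 105°, at the saddle point 92°. I check the phosphorus atoms. Pd3-P2 runs from 2.40 Å through 2.32 Å in the transition structure to 2.26 Å. Pd3-P1 moves from 2.28 Å at the start to 2.30 Å in the transition state and to 2.36 Å at the end. OrbMol v2 aims to copy ωB97M-V/def2-TZVPD, and a small network trained at this level on similar steps corrected its electronic energies. I take the energies last. The scale is gas-phase electronic energy, from the starting form. I read off a 4.0 kcal/mol barrier. The barrier is that of a single starting conformer. For the barrier the forecast stood at 16.0 kcal/mol, 12.0 kcal/mol too high. Counted from the start, the final form is 22.5 kcal/mol lower. For the end minus the start the guess was -14.0 kcal/mol, 8.5 kcal/mol too high.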